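The cyclic ketone `C[C@@H]1C(=O)CC=C1c1cc(F)cc(F)c1` carries a methyl group and a difluorophenyl group on its five-membered ring. In the labelled reaction `C[C@@H:6]1[C:2](=[O:1])[CH2:8][CH:4]=[C:3]1c1cc(F)cc(F)c1>>C/[CH:6]=[C:3](\c1cc(F)cc(F)c1)[CH:4]=[CH2:8].[C-:2]#[O+:1]`, the carbonyl carbon C2 is bonded to O1 and flanked by C6, which bears the methyl group, and by the methylene carbon C8. The aryl group stands on C3, which is bonded to C6 and double-bonded to C4. The step drawn here, read from left to right, is a cheletropic loss of carbon monoxide from a cyclic ketone to a diene. C6-C2 and C8-C2 break, C6-C3 and C4-C8 rise to double bonds, and C3-C4 drops to a single bond. C2 leaves with O1 as carbon monoxide.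

From the structures one would expect the new pi bonding to lag behind the loss of the two single bonds at the transition state. The forecaster reasoned that the aryl ring could delocalize partial radical or allylic character at C3 and C4. The methyl group and the aryl group should therefore bring the barrier down relative to the unsubstituted case. The forecaster judged the loss of carbon monoxide to be uphill in electronic energy. It reasoned that two strong single bonds would be exchanged for one pi bond and a strengthened carbon-oxygen bond. Conjugation of the diene with the aryl ring and the methyl group should reduce that cost.

What follows is electronic energy at ωB97M-V/def2-TZVP on geometries from B3LYP-D3(BJ)/def2-SVP in the gas phase wherever nothing else is named, with each barrier counted from the reactant at its lowest located minimum. The calculation places the saddle point at a barrier of 55.6 kcal/mol in electronic energy above the reactant at its lowest located minimum at ωB97M-V/def2-TZVP//B3LYP-D3(BJ)/def2-SVP in the gas phase. The blind forecast of 46.0 kcal/mol for the barrier in electronic energy above the reactant at its lowest located minimum at ωB97M-V/def2-TZVP//B3LYP-D3(BJ)/def2-SVP in the gas phase came out 9.6 kcal/mol too low.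

The first correction leads to a barrier of 53.1 kcal/mol in electronic energy with zero-point energy above the reactant at its lowest located minimum at ωB97M-V/def2-TZVP//B3LYP-D3(BJ)/def2-SVP in the gas phase. At the geometry's own level, going from electronic energy to electronic energy with zero-point energy at B3LYP-D3(BJ)/def2-SVP in the gas phase lowers the barrier, counted from the reactant at its lowest located minimum, by 2.6 kcal/mol. Next on the ladder stands a barrier of 53.5 kcal/mol in enthalpy above the reactant at its lowest located minimum at ωB97M-V/def2-TZVP//B3LYP-D3(BJ)/def2-SVP in the gas phase. The matching shift reads as follows in a full sentence: going from electronic energy to enthalpy at B3LYP-D3(BJ)/def2-SVP in the gas phase lowers the barrier, counted from the reactant at its lowest located minimum, by 2.1 kcal/mol. The harmonic model then yields a barrier of 52.6 kcal/mol in free energy (harmonic, 1 atm) above the reactant at its lowest located minimum at ωB97M-V/def2-TZVP//B3LYP-D3(BJ)/def2-SVP in the gas phase. Again at the geometry's own level, going from electronic energy to free energy (harmonic, 1 atm) at B3LYP-D3(BJ)/def2-SVP in the gas phase lowers the barrier, counted from the reactant at its lowest located minimum, by 3.0 kcal/mol. The standard state of a free energy fixes the reference concentration or pressure of each species to which the value refers. Changing it gives a barrier of 52.6 kcal/mol in free energy (harmonic, 1 M) above the reactant at its lowest located minimum at ωB97M-V/def2-TZVP//B3LYP-D3(BJ)/def2-SVP in the gas phase. The treatment of the low modes gives a barrier of 52.7 kcal/mol in free energy (low modes after Grimme, 1 atm) above the reactant at its lowest located minimum at ωB97M-V/def2-TZVP//B3LYP-D3(BJ)/def2-SVP in the gas phase. With both changes in place, the saddle point stands at a barrier of 52.7 kcal/mol in free energy (low modes after Grimme, 1 M) above the reactant at its lowest located minimum at ωB97M-V/def2-TZVP//B3LYP-D3(BJ)/def2-SVP in the gas phase.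

The same structures can go to other levels of theory: keeping the structures of the saddle point and of the minima on both sides as B3LYP-D3(BJ)/def2-SVP gave them, the barrier in electronic energy above the reactant at its lowest located minimum in the gas phase is 53.6 kcal/mol at B3LYP-D3(BJ)/def2-SVP, 51.7 kcal/mol at B3LYP-D3(BJ)/6-31G(d), 49.8 kcal/mol at B3LYP-D3(BJ)/def2-TZVP, 53.5 kcal/mol at M06-2X/def2-TZVP and 55.6 kcal/mol at ωB97M-V/def2-TZVP. Pair by pair, set against B3LYP-D3(BJ)/def2-SVP, B3LYP-D3(BJ)/6-31G(d)//B3LYP-D3(BJ)/def2-SVP lowers the barrier, counted from the reactant at its lowest located minimum, by 1.9 kcal/mol, both in electronic energy in the gas phase. Next, set against B3LYP-D3(BJ)/def2-SVP, B3LYP-D3(BJ)/def2-TZVP//B3LYP-D3(BJ)/def2-SVP lowers the barrier, counted from the reactant at its lowest located minimum, by 3.9 kcal/mol, both in electronic energy in the gas phase. Finally, set against B3LYP-D3(BJ)/def2-SVP, M06-2X/def2-TZVP//B3LYP-D3(BJ)/def2-SVP moves the barrier, counted from the reactant at its lowest located minimum, by 0.2 kcal/mol, which counts as about the same, both in electronic energy in the gas phase.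

The step ends at the diene `C=C/C(=C/C)c1cc(F)cc(F)c1` and carbon monoxide `[C-]#[O+]`. The path has a reaction energy of 25.2 kcal/mol in electronic energy between the minima at the two ends of the path at ωB97M-V/def2-TZVP//B3LYP-D3(BJ)/def2-SVP in the gas phase. It also has a reaction energy of 29.6 kcal/mol in electronic energy between the minima at the two ends of the path at B3LYP-D3(BJ)/def2-SVP in the gas phase. The separated products show a reaction energy of 25.1 kcal/mol in electronic energy between the separate, relaxed molecules of the two sides at ωB97M-V/def2-TZVP//B3LYP-D3(BJ)/def2-SVP in the gas phase. The blind forecast of 17.0 kcal/mol for the reaction energy in electronic energy between the separate, relaxed molecules of the two sides at ωB97M-V/def2-TZVP//B3LYP-D3(BJ)/def2-SVP in the gas phase came out 8.1 kcal/mol too low.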